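Here is the step, and you can read the groups at its reacting atoms straight off the drawing: `C[C@]1(c2ccc(F)cc2)C[C@@H:6]2[C:1](=O)[O:4][C@H:8]1[CH:7]=[CH:5]2>>O=[C:1]=[O:4].C[C@]1(c2ccc(F)cc2)C[CH:6]=[CH:5][CH:7]=[CH:8]1`. As drawn, from left to right, this step is a retro-Diels-Alder loss of carbon dioxide from the bicyclic adduct of a 2-pyrone and an alkene.

Start on the left. What sits at C8? One hydrogen, the ring oxygen O4, the alkene carbon C7, and a ring carbon that carries a methyl group and a para-fluorophenyl group. And at C6? One hydrogen, the carbonyl carbon C1, the alkene carbon C5, and a ring methylene, which is joined in turn to that same substituted carbon. C1 carries a doubly bonded oxygen and a single bond to O4: an ester group, closed into the ring. C5 and C7 each carry one hydrogen and share a double bond. C6 and C8 are the bridgeheads of the bicycle, and three bridges run between them: the ester group, the alkene, and the methylene with its substituted neighbour.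

What stands on the right? You have carbon dioxide, made of C1, O4 and the carbonyl oxygen, and a cyclohexadiene whose ring holds C6, C5, C7 and C8 in a row, with the methyl and para-fluorophenyl groups on the carbon next to C8.

Which bonds are gone? C6-C1 breaks, and C8-O4 breaks. Which are new? No pair of atoms is joined on the right that stood apart on the left; the new features are double bonds. C6-C5 rises to a double bond, and C7-C8 rises to a double bond. C5-C7 drops to a single bond. O4-C1 rises to a double bond, beside the carbonyl bond that C1 already had.

Each reaction energy is taken between the separate, relaxed molecules of the two sides; the energies are electronic, in the gas phase; the two levels differ in how the energy is computed, not in the structures: the geometries are those of B3LYP-D3(BJ)/def2-SVP. This step's reaction energy reads -4.2 kcal/mol at B3LYP-D3(BJ)/def2-SVP and -10.5 kcal/mol at B3LYP-D3(BJ)/def2-TZVP: a shift of -6.3 kcal/mol. Among the 384 steps counted for this class, the same change of level shifts the reaction energy by -6.7 kcal/mol in the median, by -7.5 kcal/mol to -6.2 kcal/mol in eight of ten; this step is among those counted and lies inside that span. On a further step of the class, the class's rule gives that step's reaction energy at B3LYP-D3(BJ)/def2-TZVP as the one at B3LYP-D3(BJ)/def2-SVP less 6.7 kcal/mol, usually to within 0.8 kcal/mol (how far that span reaches from its median); the margin is on the shift between the two levels alone, not on how accurate either level is. Applied to this step, the rule turns -4.2 kcal/mol into -10.9 kcal/mol (less 6.7 kcal/mol); the calculation at B3LYP-D3(BJ)/def2-TZVP has -10.5 kcal/mol; the two values lie 0.4 kcal/mol apart, inside the margin.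

How often such an estimate holds was counted on some computed cases of the class; for further cases it may hold less often.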